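Let us put the step on the board: `O=c1o[cH:3][cH:1][cH:5][cH:2]1.c1cc([CH:8]=[CH2:9])ccn1>>O=C1O[C@H:3]2[CH:1]=[CH:5][C@@H:2]1[CH2:9][C@H:8]2c1ccncc1`. In the six-membered ring of the first partner, C2 sits next to the carbonyl carbon, C3 is bonded to the ring oxygen, and C1 and C5 lie between them on the other side of the ring. In the second partner, C8 carries the pyridine ring, attached at the ring carbon opposite the nitrogen, while C9 is a methylene end. Two bonds form across the drawing, C2-C9 and C3-C8. In the drawn product, C5-C1 rises to a double bond and C2-C5, C1-C3 and C9-C8 drop to single bonds, and the ester group now bridges C2 and C3.

The step drawn here, read from left to right, is a Diels-Alder reaction of a 2-pyrone with an alkene.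

There is one saddle point on this path, and we want to talk about its barrier. What number do we write next to it? From which starting point do we count? And what happens to that number when we keep the structures and change the level of theory or the medium?

We need a convention on the board before any energy: unless something else is named, an energy here is an electronic energy at ωB97M-V/def2-TZVP on geometries from B3LYP-D3(BJ)/def2-SVP in the gas phase, and a barrier is counted from the separated molecules. On that footing, the calculation finds a barrier in electronic energy above the separated molecules at ωB97M-V/def2-TZVP//B3LYP-D3(BJ)/def2-SVP in the gas phase that comes to 19.2 kcal/mol.

The two partners also form a complex, and that minimum offers a starting point of its own. Counting from there, we write down a barrier in electronic energy above the complex of the two partners at ωB97M-V/def2-TZVP//B3LYP-D3(BJ)/def2-SVP in the gas phase that comes to 25.2 kcal/mol.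

How far apart do the two zeros lie on the surface where the geometries were optimised? Counted from the complex of the two partners the barrier in electronic energy at B3LYP-D3(BJ)/def2-SVP in the gas phase is 7.7 kcal/mol higher than counted from the separated molecules. The depth of the complex is no sharp number here: in a double-zeta basis close partners borrow each other's basis functions, and that lowers both the complex and the transition state by a few kcal/mol against the separated molecules.

Now we hold the geometries still and go through the levels one by one. Side by side, the barrier in electronic energy above the separated molecules in the gas phase, always with the saddle point and the minima on both sides as optimised at B3LYP-D3(BJ)/def2-SVP, comes to 14.9 kcal/mol at B3LYP-D3(BJ)/def2-SVP, 14.5 kcal/mol at B3LYP-D3(BJ)/6-31G(d), 16.4 kcal/mol at M06-2X/6-311+G(d,p), 14.8 kcal/mol at PBE0-D3(BJ)/def2-TZVP and 19.2 kcal/mol at ωB97M-V/def2-TZVP.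

Each of these can be set against the level that produced the geometries. We start with the smaller basis, where set against B3LYP-D3(BJ)/def2-SVP, B3LYP-D3(BJ)/6-31G(d)//B3LYP-D3(BJ)/def2-SVP moves the barrier, counted from the separated molecules, by 0.4 kcal/mol, which counts as about the same, both in electronic energy in the gas phase. Next on the board, set against B3LYP-D3(BJ)/def2-SVP, PBE0-D3(BJ)/def2-TZVP//B3LYP-D3(BJ)/def2-SVP moves the barrier, counted from the separated molecules, by 0.1 kcal/mol, which counts as about the same, both in electronic energy in the gas phase. The third comparison is this one: set against B3LYP-D3(BJ)/def2-SVP, M06-2X/6-311+G(d,p)//B3LYP-D3(BJ)/def2-SVP raises the barrier, counted from the separated molecules, by 1.5 kcal/mol, both in electronic energy in the gas phase.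

One question from the board remains open. In the calculation, going from the gas phase to a conductor-like polarizable continuum model of toluene at B3LYP-D3(BJ)/def2-SVP, in electronic energy, moves the barrier, counted from the separated molecules, by 0.3 kcal/mol, which counts as about the same. With the second model, going from the gas phase to the SMD (solvation model based on density) continuum model of toluene at B3LYP-D3(BJ)/def2-SVP, in electronic energy, moves the barrier, counted from the separated molecules, by 0.6 kcal/mol, which counts as about the same. Beside it we write that going from the gas phase to a conductor-like polarizable continuum model of acetonitrile at B3LYP-D3(BJ)/def2-SVP, in electronic energy, moves the barrier, counted from the separated molecules, by 0.5 kcal/mol, which counts as about the same. Its second model completes the row: going from the gas phase to the SMD (solvation model based on density) continuum model of acetonitrile at B3LYP-D3(BJ)/def2-SVP, in electronic energy, moves the barrier, counted from the separated molecules, by 0.0 kcal/mol, which counts as about the same.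

Where does the step lead? It ends in the bridged lactone `O=C1O[C@H]2C=C[C@@H]1C[C@H]2c1ccncc1`.

The path has a reaction energy of -15.6 kcal/mol in electronic energy between the minima at the two ends of the path at B3LYP-D3(BJ)/def2-SVP in the gas phase.

It also has a reaction energy of -22.9 kcal/mol in electronic energy between the minima at the two ends of the path at ωB97M-V/def2-TZVP//B3LYP-D3(BJ)/def2-SVP in the gas phase.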